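`Brc1ccc([C:1](CSCc2ccccc2)=[O:2])cc1.[RuH2:3]<-1<-2(<-[C-]#[O+])<-[P](C)(CC[NH:5]1CC[P]2(C)C)C`

The carbon monoxide stays on Ru3 from start to end. The bromine stays on its ring, and the ring stays on C1. The sulfur side chain, with its benzyl group at the end, stays on C1 as well. Here is the step I am reading. `Brc1ccc([C:1](CSCc2ccccc2)=[O:2])cc1.[RuH2:3]<-1<-2(<-[C-]#[O+])<-[P](C)(CC[NH:5]1CC[P]2(C)C)C>>Brc1ccc([C@H:1](CSCc2ccccc2)[O-:2])cc1.[RuH+:3]<-1<-2(<-[C-]#[O+])<-[NH:5](CC[P]1(C)C)CC[P]2(C)C`. At the start the two molecules make up a single complex. Both energies and geometries were taken from a neural network potential named OrbMol v2. As the drawing has it, C1-H3 forms while Ru3-H3 breaks. In kind, the step is a hydride transfer from ruthenium to a carbonyl carbon, which gives an ion pair. I read the metal next. The ligands of Ru3 at the start include carbon monoxide and an amine pincer with two dimethylphosphino arms. Ru3 also holds H3 and a further hydride, and C1 carries O2 as a ketone.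

The forecaster was given the structures, the type of step, the method and a remark on the start, and no number. The forecaster judged H3 loose and rich in electrons, as it and the other hydride, both strong donors, weakened each other's bonds to the metal. It reasoned that the phosphine arms and the amine kept the metal electron-rich despite the carbon monoxide. It expected the bromine on the ring and the sulfur-bearing carbon to make C1 a little more electrophilic and to help carry the charge growing on O2. It judged that H5 would hydrogen-bond to O2 and ease the separation of charge, which mattered with nothing around the pair to help. It weighed the cost of making a cation and an alkoxide from neutral partners, and of leaving an open site on the metal, against the help of the remaining hydride and that tight hydrogen bond, and it settled on a low barrier and a mildly uphill step. It reasoned that the saddle point stayed fairly reactant-like in geometry, with Ru3-H3 stretched only a little and C1-H3 still long.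

Now I check the energies. OrbMol v2 approximates ωB97M-V/def2-TZVPD, and a small network trained at this level on like steps corrected its electronic energies. Zero-point energy is left out of the electronic energies, and a hydrogen moves in this step. Numbers mean gas-phase electronic energy, counted from the starting minimum. I find a 6.2 kcal/mol barrier. The start is one located arrangement of the partners, in one conformer, which need not be the lowest. For the barrier the guess stood at 9.0 kcal/mol, 2.8 kcal/mol too high. Counted from the start, the final form is 2.0 kcal/mol higher. For the end minus the start the forecast stood at 4.0 kcal/mol, 2.0 kcal/mol too high. From the finish I read a return barrier of 4.2 kcal/mol.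

Now the geometry. I take H3 first, the atom in motion. C1-H3 is 1.63 Å at the top. The guess for C1-H3 at the transition state, 1.62 Å, was 0.01 Å too short. Then I read the metal side of the same hydrogen. At the top Ru3-H3 stands at 1.77 Å. The guess of 1.86 Å for Ru3-H3 at the saddle proved 0.09 Å too long. The angle Ru3-H3-C1 is 149° at the top. Next I turn to the amine hydrogen and the ketone oxygen. N5-H5 is 1.03 Å at the top. O2···H5 comes to 1.75 Å at the top. At the top the angle N5-H5-O2 comes to 164°. I read the ketone link as well. O2-C1 reads 1.25 Å at the top. Then I read the metal and its amine. At the top Ru3-N5 is 2.18 Å.

Last I go on to the finish. C1 now holds the former H3, O2, the bromophenyl ring and the sulfur side chain, and it has become a stereocentre. The drawing puts a positive charge on Ru3 and a negative charge on O2. Though it is not drawn, at the end H3 is still held by Ru3 as well. H5 stays on N5, and at the end it holds O2 in an ion pair, and its own move was not followed. No bond lengths are given for the start and the end, as too few were checked.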